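I start with what is drawn. The dipole is `CC(=O)/[CH:5]=[N+:1](\C)[CH2-:8]` and the alkene is `C[C:2](CO)=[CH2:4]`. C5 carries one hydrogen and an acetyl group. N1 carries a methyl group, stands between C5 and C8, and has the formal positive charge. C8 is a methylene end with the formal negative charge. On the alkene, C4 is a terminal methylene, and C2 carries a methyl group and a hydroxymethyl group.

The dipole has two ends and the alkene has two ends. That gives two pairings, and I write both down. In one, C5 meets C4 and C8 meets C2: `CC(=O)/[CH:5]=[N+:1](\C)[CH2-:8].C[C:2](CO)=[CH2:4]>>CC(=O)[C@H:5]1[N:1](C)[CH2:8][C@:2](C)(CO)[CH2:4]1`. Here the two substituted carbons, C5 and C2, stay apart. In the other, C5 meets C2 and C8 meets C4: `CC(=O)/[CH:5]=[N+:1](\C)[CH2-:8].C[C:2](CO)=[CH2:4]>>CC(=O)[C@H:5]1[N:1](C)[CH2:8][CH2:4][C@:2]1(C)CO`. Here the substituted carbons are bonded to each other. Either way two bonds form, and C2-C4 and C5-N1 each drop to a single bond. Each product as drawn holds a ring of five atoms, one of them nitrogen. The acetyl group stays on C5 in every product.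

Each pairing comes in two shapes. Endo means that the methyl group on the alkene points to the side of the dipole's middle atom; exo means that it points away from it. That makes four paths from one pair of molecules. In all four transition states the carbonyl group on C5 is s-cis: its oxygen is on the same side of its bond to C5 as the double bond to N1.

Three questions are open. How far has each new bond come at each transition state? How high is each barrier? Does any path stand apart from the others?

I fix the yardstick for the bonds: the bond orders are of Wiberg's kind, in the IAO basis, at B3LYP-D3(BJ)/def2-SVP. I take the endo path with the substituted carbons apart. There, C5-C4 stands at 27% of its change in bond order at the transition state of the endo substituted carbons apart path, and C8-C2 stands at 33% of its change in bond order. For the mean of this pair, the two forming bonds have made 30% of their change in bond order on average. Now I need heights, and I settle their terms: unless the sentence names something else, read every energy as electronic energy at ωB97M-V/def2-TZVP on geometries from B3LYP-D3(BJ)/def2-SVP in the gas phase and every barrier as measured from the separated molecules. This path has a barrier on the endo substituted carbons apart path of 5.5 kcal/mol in electronic energy above the separated molecules at ωB97M-V/def2-TZVP//B3LYP-D3(BJ)/def2-SVP in the gas phase.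

I switch both pairing and shape, to the exo path with the substituted carbons bonded. Here, C5-C2 stands at 20% of its change in bond order at the transition state of the exo substituted carbons bonded path, and C8-C4 stands at 40% of its change in bond order. For the mean, the two forming bonds have made 30% of their change in bond order on average. This path has a barrier on the exo substituted carbons bonded path of 4.3 kcal/mol in electronic energy above the separated molecules at ωB97M-V/def2-TZVP//B3LYP-D3(BJ)/def2-SVP in the gas phase.

Back to the apart pairing, now in the exo shape. In this structure, C5-C4 stands at 27% of its change in bond order at the transition state of the exo substituted carbons apart path, and C8-C2 stands at 32% of its change in bond order. For the mean, the two forming bonds have made 30% of their change in bond order on average. This path shows a barrier on the exo substituted carbons apart path of 5.1 kcal/mol in electronic energy above the separated molecules at ωB97M-V/def2-TZVP//B3LYP-D3(BJ)/def2-SVP in the gas phase.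

One path remains: endo, with the substituted carbons bonded. Here, C5-C2 stands at 24% of its change in bond order at the transition state of the endo substituted carbons bonded path, and C8-C4 stands at 37% of its change in bond order. For the mean, the two forming bonds have made 31% of their change in bond order on average. This path comes to a barrier on the endo substituted carbons bonded path of 4.9 kcal/mol in electronic energy above the separated molecules at ωB97M-V/def2-TZVP//B3LYP-D3(BJ)/def2-SVP in the gas phase.

Now I set the barriers side by side, pair by pair. I take the two bonded paths: the barrier in electronic energy above the separated molecules at ωB97M-V/def2-TZVP//B3LYP-D3(BJ)/def2-SVP in the gas phase of the exo substituted carbons bonded path and that of the endo substituted carbons bonded path lie 0.6 kcal/mol apart, which counts as about the same. My verdict on that pair is plain: the exo substituted carbons bonded path and the endo substituted carbons bonded path lie too close to name a winner. Next I hold the two exo paths together: the barrier in electronic energy above the separated molecules at ωB97M-V/def2-TZVP//B3LYP-D3(BJ)/def2-SVP in the gas phase on the exo substituted carbons apart path, 5.1 kcal/mol, and that on the exo substituted carbons bonded path, 4.3 kcal/mol, are about the same. Then the two paths that differ in both pairing and shape: the barrier in electronic energy above the separated molecules at ωB97M-V/def2-TZVP//B3LYP-D3(BJ)/def2-SVP in the gas phase on the endo substituted carbons bonded path, 4.9 kcal/mol, and that on the exo substituted carbons apart path, 5.1 kcal/mol, are about the same. One pair is left to check: the barrier in electronic energy above the separated molecules at ωB97M-V/def2-TZVP//B3LYP-D3(BJ)/def2-SVP in the gas phase on the endo substituted carbons apart path, 5.5 kcal/mol, is higher than that on the exo substituted carbons bonded path, 4.3 kcal/mol. Across all four paths I note a range of 1.2 kcal/mol between the lowest and the highest value of the barrier in electronic energy above the separated molecules at ωB97M-V/def2-TZVP//B3LYP-D3(BJ)/def2-SVP in the gas phase in the series.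

What sets the transition states apart? I ask about position on the path: the transition state is early in all four paths. How evenly do the two new bonds grow in each? In the calculation, in rising order of the synchronicity at the transition state: the exo substituted carbons bonded path, 0.67; the endo substituted carbons bonded path, 0.79; the endo substituted carbons apart path, 0.88, and the exo substituted carbons apart path, 0.90, about the same. On the exo path with the substituted carbons bonded, which new bond has come further? In that structure, C8-C4 is further along than C5-C2 at the transition state of the exo substituted carbons bonded path.

That leaves the products. How do the four reaction energies line up? In rising order of the reaction energy in electronic energy between the separate, relaxed molecules of the two sides at ωB97M-V/def2-TZVP//B3LYP-D3(BJ)/def2-SVP in the gas phase: the exo substituted carbons apart path, -64.1 kcal/mol; the exo substituted carbons bonded path, -62.0 kcal/mol, and the endo substituted carbons apart path, -61.9 kcal/mol, and the endo substituted carbons bonded path, -61.6 kcal/mol, about the same.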